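What is attached to the atoms that react? In `[O:9]=[C:6]([N-:7][Br:8])[c:5]1cc(F)cc(F)c1` the carbonyl carbon C6 carries the oxygen O9, the ring carbon C5 and the nitrogen N7, and N7 carries the bromine Br8 and the formal negative charge. The ring holds two fluorine atoms, each meta to C5. The whole change as drawn is `Fc1cc(F)c[c:5]([C:6](=[O:9])[N-:7][Br:8])c1>>Fc1cc(F)c[c:5]([N:7]=[C:6]=[O:9])c1.[Br-:8]`.

The step drawn here, read from left to right, is a Hofmann rearrangement of an N-haloamide anion to an isocyanate and a halide ion.

Which bonds have to change? C5-N7 forms, C5-C6 breaks and N7-Br8 breaks, and the bromine departs as bromide. C6-N7 rises to a double bond. The drawing tells us what changes, yet it puts no price on the change.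

What could be expected from the structures alone? The forecaster pictured one concerted shift in which the ring would slide to N7 as bromide left. It expected the ring to pass through a bridged arrangement and to take up some positive charge. The forecaster reasoned that the meta fluorine atoms should raise the barrier somewhat. It argued, mistakenly, that their pull should ease the loss of bromide as well, when in fact that pull stabilises the anion and makes bromide harder to lose. The forecaster judged that this supposed second effect would partly compensate for the first. For the overall change, the products should lie downhill of the reactant. The forecaster reasoned that a weak nitrogen-bromine bond would give way to a strong carbon-nitrogen double bond. It argued that the charge would move onto a bromide ion that the continuum should solvate very well.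

A sceptic first asks what an energy here refers to. As a convention, energies are given in electronic energy at ωB97M-V/def2-TZVP//B3LYP-D3(BJ)/ma-def2-SVP (with p functions on hydrogen) in a conductor-like polarizable continuum model of water, unless something else is named, and a barrier is counted from the reactant at its lowest located minimum; the geometries were optimised in that medium too.

How high is the saddle point, then? The calculation finds a barrier of 21.9 kcal/mol in electronic energy above the reactant at its lowest located minimum at ωB97M-V/def2-TZVP//B3LYP-D3(BJ)/ma-def2-SVP (with p functions on hydrogen) in a conductor-like polarizable continuum model of water. On this climb, the blind forecast of 20.0 kcal/mol for the barrier in electronic energy above the reactant at its lowest located minimum at ωB97M-V/def2-TZVP//B3LYP-D3(BJ)/ma-def2-SVP (with p functions on hydrogen) in a conductor-like polarizable continuum model of water was 1.9 kcal/mol too low, which counts as a hit.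

Is that bare figure the one to quote? Each further kind of energy has to be checked in turn. With zero-point energy included, the step has a barrier of 20.3 kcal/mol in electronic energy with zero-point energy above the reactant at its lowest located minimum at ωB97M-V/def2-TZVP//B3LYP-D3(BJ)/ma-def2-SVP (with p functions on hydrogen) in a conductor-like polarizable continuum model of water. Enthalpy brings a barrier of 20.5 kcal/mol in enthalpy above the reactant at its lowest located minimum at ωB97M-V/def2-TZVP//B3LYP-D3(BJ)/ma-def2-SVP (with p functions on hydrogen) in a conductor-like polarizable continuum model of water.

The quantity that enters the rate of the step is the difference between the saddle point and the reactant once the thermal terms are counted.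

The harmonic treatment supplies a barrier of 19.9 kcal/mol in free energy (harmonic, 1 atm) above the reactant at its lowest located minimum at ωB97M-V/def2-TZVP//B3LYP-D3(BJ)/ma-def2-SVP (with p functions on hydrogen) in a conductor-like polarizable continuum model of water. Going from electronic energy to free energy (harmonic, 1 atm) at B3LYP-D3(BJ)/ma-def2-SVP (with p functions on hydrogen) in a conductor-like polarizable continuum model of water lowers the barrier, counted from the reactant at its lowest located minimum, by 2.0 kcal/mol.

Does the handling of the low modes matter? Treating them after Grimme yields a barrier of 20.0 kcal/mol in free energy (low modes after Grimme, 1 atm) above the reactant at its lowest located minimum at ωB97M-V/def2-TZVP//B3LYP-D3(BJ)/ma-def2-SVP (with p functions on hydrogen) in a conductor-like polarizable continuum model of water.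

And the standard state? The harmonic treatment then brings a barrier of 19.9 kcal/mol in free energy (harmonic, 1 M) above the reactant at its lowest located minimum at ωB97M-V/def2-TZVP//B3LYP-D3(BJ)/ma-def2-SVP (with p functions on hydrogen) in a conductor-like polarizable continuum model of water, and the treatment after Grimme brings a barrier of 20.0 kcal/mol in free energy (low modes after Grimme, 1 M) above the reactant at its lowest located minimum at ωB97M-V/def2-TZVP//B3LYP-D3(BJ)/ma-def2-SVP (with p functions on hydrogen) in a conductor-like polarizable continuum model of water.

Where does the step lead?

The path has a reaction energy in electronic energy between the minima at the two ends of the path at ωB97M-V/def2-TZVP//B3LYP-D3(BJ)/ma-def2-SVP (with p functions on hydrogen) in a conductor-like polarizable continuum model of water that comes to -38.9 kcal/mol.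

It also has a reaction energy in electronic energy between the minima at the two ends of the path at B3LYP-D3(BJ)/ma-def2-SVP (with p functions on hydrogen) in a conductor-like polarizable continuum model of water that comes to -42.3 kcal/mol.

The step has a reaction energy in electronic energy between the separate, relaxed molecules of the two sides at ωB97M-V/def2-TZVP//B3LYP-D3(BJ)/ma-def2-SVP (with p functions on hydrogen) in a conductor-like polarizable continuum model of water that comes to -36.1 kcal/mol.

The blind forecast of -35.0 kcal/mol for the reaction energy in electronic energy between the separate, relaxed molecules of the two sides at ωB97M-V/def2-TZVP//B3LYP-D3(BJ)/ma-def2-SVP (with p functions on hydrogen) in a conductor-like polarizable continuum model of water was 1.1 kcal/mol too high, which counts as a hit.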